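Student: This alkyne and this borane join into one molecule; how far, and which way, does the reaction energy shift between the two kinds of energy a paper might quote?

Tutor: Let us begin with what sits at the reacting atoms, since all of it can be read from the drawing. In `c1coc([C:8]#[CH:6])c1` the furan ring, a five-membered ring of four carbons and one oxygen, is attached through a ring carbon next to the oxygen to C8, the inner alkyne carbon, and C6 is the terminal alkyne carbon. In `C[BH:2]C` the boron B2 carries two methyl groups and the hydrogen H2. The product side is the single molecule `C[B:2](C)[C:8](c1ccco1)=[CH2:6]`. The step drawn here, read from left to right, is a hydroboration of an alkyne by a free monomeric borane, boron and hydrogen adding to one side over four centres.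

Two bonds are new on the product side. C8-B2 joins the boron to the alkyne carbon that bears the ring, and C6-H2 joins the hydrogen from the boron to the terminal carbon. One bond is gone, B2-H2. C8-C6 is drawn as a triple bond in the alkyne and as a double bond in the product. C6 has become a methylene end, with the former H2 as one of its two hydrogens. The ring and the boron now stand on the same alkene carbon, C8. In the product B2 is bonded to three carbons, and C8 is the one that is new to it.

For both reaction energies the reactant side's energy is taken off the product side's: a difference between the separate, relaxed molecules of the two sides; the level is B3LYP-D3(BJ)/def2-SVP in the gas phase, for geometries and harmonic frequencies too; throughout this class two molecules become one; 298.15 K, every species an ideal gas at 1 atm. The electronic reaction energy of this step, -54.8 kcal/mol, becomes -38.3 kcal/mol in free energy: the correction amounts to +16.5 kcal/mol. The entropy term alone comes to +12.6 kcal/mol: the product is one molecule where two moved and turned freely, and that motion is now vibration; zero-point energy and thermal enthalpy make up the other +3.9 kcal/mol of the correction. Class aside, over 22,021 computed steps in which two molecules become one, none larger than 28 non-hydrogen atoms, the corrections centre on a median of +18.1 kcal/mol, with four in five between +16.1 kcal/mol and +19.7 kcal/mol; for a similar step of a class not counted here: add 18.1 kcal/mol to its electronic reaction energy; margin 2.0 kcal/mol. The margin is too narrow for some kinds of joining, though, whose correction is only about 15 kcal/mol. Counting this class alone, 104 steps give a median correction of +15.4 kcal/mol, four in five between +13.8 kcal/mol and +16.6 kcal/mol; this step lies inside that range. The class's rule gives a further step's reaction energy in free energy as its electronic reaction energy plus 15.4 kcal/mol, give or take 1.6 kcal/mol (how far that range reaches from its median); such a margin covers the correction alone and says nothing of how accurate either reaction energy is. For this step the count of molecules alone leads to -36.7 kcal/mol, the calculation to -38.3 kcal/mol: a gap of 1.6 kcal/mol, inside the count's margin of 2.0 kcal/mol. The class's rule, worked likewise: -54.8 kcal/mol plus 15.4 kcal/mol gives -39.4 kcal/mol, 1.1 kcal/mol from the computed -38.3 kcal/mol, inside the class's margin of 1.6 kcal/mol; on this step the class's rule is the closer of the two.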